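The forecaster could see two drawn reactants, two drawn products and the list of bonds that change; it could see no geometry and no energy. The reactants are `C=[CH:2]C` and `[H]/N=[C:6](/N)[N:8](C)C`, and the products are `C[NH:8]C` and `[H]/N=[C:6](/N)[C:2](=C)C`. In the drawing C2 is the middle carbon of the alkene and carries H2 and a methyl group. C6 is bonded to three nitrogen atoms, one of them N8 with its two methyl groups. Between reactants and products C6-C2 forms and N8-H2 forms, while C2-H2 breaks and N8-C6 breaks. The four reacting atoms make a ring of four at the transition state.

The forecaster reasoned that a hydrogen on an alkene carbon is among the hardest to pull off. It expected the negative character building on C2 to get poor support from the methyl group and the double bond. The forecaster argued that the lone pair on N8 lends the bond to C6 some double-bond character, so that this bond should resist stretching. It thought the amine would be a poor leaving group until it had largely taken up the hydrogen. The forecaster pictured the hydrogen moving at a sharp bend inside the small ring, which should add to the cost. From all this the barrier was expected to be very high. The forecaster judged the bonds made and the bonds given up to be about even in worth, and it expected a transition state lying between the two sides in character. It expected C2-H2 to be stretched but not broken there, and it expected C6-C2 to be only partly made.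

Bond orders (Wiberg, IAO basis) and IAO charges are ours, at B3LYP-D3(BJ)/def2-SVP on the geometries of the RGD1 data set. The saddle point and the energies are that set's own: electronic energies at B3LYP-D3/TZVP in the gas phase, each side as the set optimised it, each molecule on its own. The set assigned the saddle point to this reaction with a trained classifier, and it reports no path followed from it at a DFT level.

The geometry comes before the energies. The optimised saddle point has C6-C2 at 2.40 Å at the transition state. On that distance, the forecast of 2.05 Å for C6-C2 was 0.35 Å too short. The bond from carbon to hydrogen appears as C2-H2 at 1.90 Å. The forecast of 1.42 Å for C2-H2 was 0.48 Å too short. The other two sides of the ring are N8-H2 at 1.06 Å and N8-C6 at 1.58 Å.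

Bond orders tell how far each bond has changed. On the hydrogen's two bonds: C2-H2 has made 86% of its change in bond order, and N8-H2 has made 77% of its change in bond order. For the two bonds at C6: C6-C2 has made 24% of its change in bond order, and N8-C6 has made 30% of its change in bond order. At the transition state, C2-H2 is further along than N8-C6, and at the transition state, C6-C2 is less advanced than N8-H2. For the four bonds as a set the analysis has a synchronicity of 0.66 at the transition state. On average the four forming and breaking bonds stand at 54% of their change in bond order at the transition state. As to where the saddle point lies, the blind forecast that the transition state would be central holds: the transition state is central.

Now the energies. The two sides differ by a 1.3 kcal/mol reaction energy. For the back reaction the data set has a reverse barrier above the separate products that comes to 71.7 kcal/mol. The forward step comes with a barrier of 73.0 kcal/mol above the separate reactants. Against that figure, the blind forecast of 72.0 kcal/mol for the barrier was 1.0 kcal/mol too low, which counts as a hit.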